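Begin with the drawing: `OC[C@H]1O[C@@H](Oc2c(C3OC[C@H](N=3)C(N)=O)cccc2)[C@H]([OH:7])[C@@H](O)[C@@H]1O.N1(c2cc[n+:2]([C:8](C(C)C)=O)cc2)CCCC1.C(C(=O)[O-:3])(C)C>>N1[C@H](C(N)=O)COC=1c1ccccc1O[C@@H]1O[C@@H]([C@H]([C@H](O)[C@H]1[O:7][C:8](=O)C(C)C)O)CO.C(=O)(C(C)C)[OH:3].C1CCCN1c1cc[n:2]cc1`.

On seeing these structures the forecaster thought that the sugar oxygen O7 would attack the activated carbonyl carbon C8 and that the isobutyrate oxygen O3 would remove H7 as a general base. The forecaster was given the structures, the bonds that change, the method and what was asked, but no number. What would then have to be known? How high the barrier should be, and how long O7-C8 and O7-H7 should be at the saddle point.

In the gas phase the reactants should lie together as a tightly bound ion pair. Reaching the transition state should cost some of that charge attraction. The forecaster reasoned that the carboxylate in the gas phase would be a very strong base and that the acylpyridinium would be a very strong electrophile. The pyrrolidine group should temper that electrophile somewhat. The isopropyl group next to C8 and the surroundings of the sugar hydroxyl should add some cost, while charge neutralisation should help. The forecaster judged the barrier from that balance.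

For O7-C8 the forecaster expected a bond well formed but long, since a strongly activated acyl cation should need only partial approach before alkoxide character develops. The forecaster reasoned that deprotonation would drive nucleophilicity, so H7 should have moved considerably toward O3. The transfer might stay incomplete. The forecaster expected O7-H7 to be stretched well beyond a normal hydroxyl length, with H7 shared between O7 and O3.

The change drawn is an acyl transfer from an acyl pyridinium ion to an alcohol, with a carboxylate taking the proton.

A neural network potential named OrbMol v2 provided coordinates and energies. The potential was trained to match ωB97M-V with def2-TZVPD. A small network trained on related steps at the potential's target DFT level corrected the electronic energies.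

Gas-phase electronic energy is meant, measured from the reactant-side minimum; in that minimum the molecules lie together as one complex.

How high is the climb? The computation yields a 9.0 kcal/mol barrier, and the blind guess of 12.0 kcal/mol for the barrier was 3.0 kcal/mol too high. For the whole step the computed figure is a -9.3 kcal/mol reaction energy, between the two end minima, where the products lie together as one complex. A single conformer and arrangement of the partners was followed, and a lower one may exist.

What of the bonds? The bond orders are of Wiberg's kind, by GFN2-xTB. How far has each one come at the saddle point? For the leaving nitrogen there is a bond order of 0.80 for C8-N2 in the transition state, and for the incoming oxygen a bond order of 0.33 for O7-C8. Around H7 the computed structure shows a bond order of 0.46 for O7-H7, beside a bond order of 0.37 for H7-O3.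

Which lengths go with these figures? The bond to the leaving nitrogen shows C8-N2 at 1.47 Å at the start of the path, then C8-N2 at 1.55 Å in the transition structure. The bond that O3 makes to H7 has an H7-O3 length of 1.26 Å in the transition structure, then H7-O3 at 0.98 Å at the product end.

That leaves the two lengths in question. The new carbon-oxygen bond comes to O7-C8 at 1.38 Å at the product end of the path. Against that stands O7-C8 at 1.92 Å in the transition state, and the guess of 1.75 Å for O7-C8 came out 0.17 Å too short.

How far has H7 moved from O7? The reactants have O7-H7 at 1.00 Å at the reactant end of the path. Beside this value stands O7-H7 at 1.16 Å in the transition state. The guess of 1.20 Å for O7-H7 turned out 0.04 Å too long. Zero-point energy is not part of the electronic energies, and a hydrogen moves in this step. Not drawn is a hydrogen bond at all three points, from a hydroxyl hydrogen that stays on its atom to an oxygen (two bonds from O3). At the end of this path the pyridine has left the carbon; a shallow tetrahedral adduct on the way is not ruled out at the reference level.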